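`Brc1ccc([S@:3]([S:4][CH3:9])=[O:7])cc1>>[CH2:9]=[S:4].Brc1ccc([S:3][OH:7])cc1`

`N#CC[S@:3]([S:4][CH3:9])=[O:7]>>[CH2:9]=[S:4].N#CC[S:3][OH:7]`

The two reactions shown share their class: either one, taken from left to right as drawn, is a syn elimination of a thiosulfinate over five centres, giving a thiocarbonyl compound and a sulfenic acid.

The single change between the two structures is the group on S3: the 4-bromophenyl member carries a 4-bromophenyl group there, the cyanomethyl member a cyanomethyl group. On the left-hand side of each reaction stands one molecule, the thiosulfinate. Its S3 holds O7 by a double bond and is tied to S4, and S4 carries the methyl carbon C9, which bears H9. On the right-hand side stand two molecules. One is the thiocarbonyl compound, with C9 as a methylene end doubly bonded to S4. The other is the sulfenic acid, in which S3 holds the changed group and O7, and O7 bears the former H9. Reading across, the right-hand side has a new bond, H9-O7. Gone are H9-C9 and S4-S3. C9-S4 rises to a double bond, and S3-O7 drops to a single bond. The changed group sits directly on S3, an atom whose bonds change, on both sides of the arrow: through a ring carbon in the 4-bromophenyl member, through its methylene carbon in the cyanomethyl member.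

For both members the reaction energy is taken between the separate, relaxed molecules of the two sides, right-hand side less left-hand side; the reaction energies compared come from the single level B3LYP-D3(BJ)/def2-SVP, for the gas phase; the same structures, optimised at B3LYP-D3(BJ)/def2-SVP, are used for both kinds of energy, and the harmonic frequencies come from that level; two reaction energies within 1.0 kcal/mol of each other are too close to call; otherwise the more negative one is named as the lower; the conditions behind a free energy are an ideal gas at 1 atm for each molecule, and 298.15 K; both reactions split one molecule into two; the entropy gained with the new free motion enters only the free energy, with a minus sign. The 4-bromophenyl member has a reaction energy of 20.7 kcal/mol in electronic energy, the cyanomethyl member one of 19.6 kcal/mol; the two differ by 1.1 kcal/mol, with the cyanomethyl member the lower. For the reaction energy in free energy the calculation returns 7.0 kcal/mol for the 4-bromophenyl member and 5.8 kcal/mol for the cyanomethyl member; the two differ by 1.2 kcal/mol, with the cyanomethyl member the lower. Run the cyanomethyl member's reaction forwards and the 4-bromophenyl member's backwards, on paper: the energy of that exchange is the cyanomethyl member's reaction energy less the 4-bromophenyl member's. As the kind of energy changes, the 4-bromophenyl member's reaction energy shifts by -13.7 kcal/mol, the cyanomethyl member's by -13.8 kcal/mol: the difference goes from -1.1 kcal/mol to -1.2 kcal/mol, a change of 0.1 kcal/mol. The count for this class covers 64 pairs built from 51 reactions: a reaction energy shifts by 13.8 kcal/mol in the median, a difference by 0.3 kcal/mol (sizes only); eight in ten differences change by 0.7 kcal/mol at most; for the 52 pairs that can be ranked in electronic energy, the ranking in free energy is the same in 50, reversed in none and too close to call in 2; this pair was itself counted. Looking ahead to the next pair of this class, the difference in free energy can be put equal to the one in electronic energy, a rule that is off by 0.7 kcal/mol or less eight times out of ten; the lower member stays the lower in 50 of 52 pairs that can be ranked; one reaction energy alone shifts by 13.8 kcal/mol in the median, at least double the 0.3 kcal/mol of a difference; what is measured is the change of the kind of energy, not the error of the harmonic treatment. This pair: a change of 0.1 kcal/mol in the difference, within the 0.7 kcal/mol that covers eight pairs in ten; in electronic energy as in free energy, the lower reaction energy belongs to the cyanomethyl member.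

How often such an estimate holds was counted on some computed cases of the class; for further cases it may hold less often.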